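Note to self, drawing first: `c1cncc([C:3]2=[CH:2][CH2:9][N:8]=[N:4][CH2:1]2)c1>>c1cncc([C:3]([CH:2]=[CH2:9])=[CH2:1])c1.[N:4]#[N:8]`. Both carbons bonded to the nitrogens are methylene groups, C1 on N4 and C9 on N8; the other neighbour of C1 is C3, which carries a pyridine ring, joined through a ring carbon meta to the pyridine nitrogen, and the other neighbour of C9 is C2, which bears one hydrogen. The step drawn here, read from left to right, is a retro-Diels-Alder loss of dinitrogen from a 3,6-dihydropyridazine to a diene.

The left side is one molecule: a six-membered ring of four carbons and two adjacent nitrogens, with the pyridine ring as its one substituent. Its double bonds are C3-C2 and N8-N4, and neither nitrogen carries a hydrogen. The right side is two molecules: dinitrogen, made of N4 and N8, and an open-chain diene whose carbon chain runs C1, C3, C2, C9, with the pyridine ring on C3. Two bonds break, C1-N4 and C9-N8, and no pair of atoms that is unbonded on the left is bonded on the right. C1-C3 rises to a double bond, C2-C9 rises to a double bond, and C3-C2 drops to a single bond. N8-N4 rises to the triple bond of dinitrogen. In the diene, C1 and C9 are the two methylene ends, and C3 and C2 are the inner carbons.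

The geometries come from B3LYP-D3(BJ)/def2-SVP and stay the same at both levels; electronic energies in the gas phase are used throughout; by reaction energy is meant the difference between the separate, relaxed molecules of the two sides. This step's reaction energy reads -36.2 kcal/mol at M06-2X/def2-TZVP and -35.6 kcal/mol at ωB97M-V/def2-TZVP; the shift is +0.6 kcal/mol. Within the class, over 345 counted steps, the shift has a median of +1.1 kcal/mol, eight of ten from +0.6 kcal/mol to +1.8 kcal/mol; among those counted, this step lies at the lower end of that span. As to a further step of the class, the reaction energy at ωB97M-V/def2-TZVP is estimated as the one at M06-2X/def2-TZVP plus 1.1 kcal/mol, give or take 0.7 kcal/mol (how far that span reaches from its median); the margin tells how well the one level can stand in for the other in this class, not how accurate either is. Worked on this step, -36.2 kcal/mol plus 1.1 kcal/mol makes -35.1 kcal/mol, against -35.6 kcal/mol at ωB97M-V/def2-TZVP; the difference, 0.5 kcal/mol, is inside the margin.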